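How high is the barrier when a hydrogen on cobalt passes to an alkene held by the same metal? The drawing sets out the step. `[CoH:4]<-1(<-[C-:1]#[O+])(<-[CH:5](=[CH2:3]1)[C@@H]1OC(/C=C\C=C\c2ccccc2)=N[C@H]1CO)(<-[C-]#[O+])<-[C-]#[O+]>>[Co:4](<-[C-]#[O+])([C@@H:5]([C@H]1[C@H](CO)N=C(O1)/C=C\C=C\c1ccccc1)[CH3:3])(<-[C-:1]#[O+])<-[C-]#[O+]`. The step is an insertion of an alkene into a cobalt-hydrogen bond that gives the branched alkyl. Reading the start from the metal outward, Co4 carries the hydrogen H4 and holds the alkene C5-C3 side-on. In the starting complex Co4 carries three carbon monoxide ligands. C5 bears an oxazoline ring, and that ring carries a hydroxymethyl group and a chain of two alkene units that ends in a phenyl ring. These groups keep their bonds throughout the drawing, and the atoms that move are H4, C3, C5 and the metal. The neural network potential OrbMol v2 supplied the energies and coordinates; OrbMol v2 aims to copy ωB97M-V/def2-TZVPD, and a small network trained at this level on like steps corrected energies and geometries alike. All three points were computed with paired spins, as a singlet. At the start C1 stands opposite H4 on Co4, and the alkene starts turned across the bond from Co4 to H4 and must line up on the way. Forms with the ligands rearranged were not computed. The drawing leaves several questions open. How far has H4 travelled at the saddle point? Does the alkene open early or late? Does the metal lose all contact with H4 at the end? What does the step cost, and what does it return? C3-H4 forms while Co4-H4 and Co4-C3 turn into an agostic contact. C3-H4 goes from 1.68 Å at the transition state to 1.16 Å after the step, and Co4-H4 measures 1.49 Å in the transition structure, against 1.47 Å before the step and 1.76 Å after the step. Co4-C3 is 2.07 Å before the step, 2.13 Å at the transition state and 2.22 Å after the step. C5-C3 passes from 1.39 Å before the step to 1.40 Å in the transition state and to 1.50 Å after the step. At the transition state Co4-C5 is 2.09 Å, after the step 1.96 Å, and at the transition state Co4-C1 measures 1.79 Å; it is 1.84 Å before the step and 1.77 Å after the step. The angle Co4-H4-C3 measures 84° in the transition structure, and the angle C5-Co4-H4 is 89° at the saddle. At the end H4 and C3 are held by Co4 in an agostic contact that is not drawn. The scale is gas-phase electronic energy, from the first minimum. The insertion passes over an 8.0 kcal/mol barrier. A single starting conformer lies behind the barrier. The end minus the start comes to -0.9 kcal/mol, and the two count as level. Zero-point energy is left out of the electronic energies, and a hydrogen moves in this step. Which carbon ends on cobalt was set by the drawing and not found by the calculation.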